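You asked: how high is the barrier of this step, and what exactly does that number mean?

Let us go slowly, and start with the drawing: `Cc1ccc(C[CH:8]=[O+:6][BH-:3](C)C)cc1>>Cc1ccc(C[CH2:8][O:6][B:3](C)C)cc1`. Boron B3 carries two methyl groups and the hydrogen H3, and it is bonded to O6. O6 is double-bonded to C8 and bears a formal plus charge, while B3 bears a formal minus charge. C8 carries one hydrogen of its own and a methylene group, which links it to a benzene ring with a methyl group at the para position. On the right, the former H3 sits on C8 and the formal charges are gone. So H3-C8 forms, B3-H3 breaks, and C8-O6 drops to a single bond.

The step drawn here, read from left to right, is a hydride shift from boron to carbon in the Lewis adduct of a borane and a carbonyl compound.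

Before any number, take a forecast made from the structures alone. The forecaster reasoned that the reacting atoms start out close to each other. It thought the positive oxygen would make C8 strongly electrophilic. It reasoned that the two methyl groups on boron would make the hydride willing to leave. The forecaster expected the tight passage of the hydride to cost something, and it expected a low barrier all the same. The forecaster reasoned that a weak boron-hydrogen bond and a carbon-oxygen pi bond would give way to a strong carbon-hydrogen bond and a very strong boron-oxygen bond. It expected the charge separation to vanish, and it expected a strongly exothermic step.

Now the terms of the count: the level is ωB97M-V/def2-TZVP//B3LYP-D3(BJ)/def2-SVP in the gas phase and the energies are given in electronic energy, unless something else is named; a barrier is counted from the minimum at the reactant end of the path. The hydride shift faces a 10.2 kcal/mol barrier in electronic energy above the minimum at the reactant end of the path at ωB97M-V/def2-TZVP//B3LYP-D3(BJ)/def2-SVP in the gas phase. The blind forecast of 8.0 kcal/mol for the barrier in electronic energy above the minimum at the reactant end of the path at ωB97M-V/def2-TZVP//B3LYP-D3(BJ)/def2-SVP in the gas phase came out 2.2 kcal/mol too low.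

One saddle point can carry several correct numbers, and you get them by keeping the geometries and changing the method that scores them. With the saddle point and the minima on both sides kept as optimised at B3LYP-D3(BJ)/def2-SVP, the barrier in electronic energy above the minimum at the reactant end of the path in the gas phase comes to 11.1 kcal/mol at B3LYP-D3(BJ)/def2-SVP, 10.5 kcal/mol at M06-2X/6-311+G(d,p), 11.3 kcal/mol at M06-2X/6-31G(d), 10.4 kcal/mol at M06-2X/def2-TZVP and 10.2 kcal/mol at ωB97M-V/def2-TZVP.

Now set three of these results, one at a time, beside the value from the method that made the geometries. To begin, set against B3LYP-D3(BJ)/def2-SVP, M06-2X/6-31G(d)//B3LYP-D3(BJ)/def2-SVP moves the barrier, counted from the minimum at the reactant end of the path, by 0.3 kcal/mol, which counts as about the same, both in electronic energy in the gas phase. Next, set against B3LYP-D3(BJ)/def2-SVP, M06-2X/6-311+G(d,p)//B3LYP-D3(BJ)/def2-SVP moves the barrier, counted from the minimum at the reactant end of the path, by 0.6 kcal/mol, which counts as about the same, both in electronic energy in the gas phase. And finally, set against B3LYP-D3(BJ)/def2-SVP, M06-2X/def2-TZVP//B3LYP-D3(BJ)/def2-SVP moves the barrier, counted from the minimum at the reactant end of the path, by 0.7 kcal/mol, which counts as about the same, both in electronic energy in the gas phase.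

Where does the step lead? It ends at the product `CB(C)OCCc1ccc(C)cc1`. The step carries a reaction energy in electronic energy between the minima at the two ends of the path at B3LYP-D3(BJ)/def2-SVP in the gas phase that comes to -48.1 kcal/mol. It also carries a reaction energy in electronic energy between the minima at the two ends of the path at ωB97M-V/def2-TZVP//B3LYP-D3(BJ)/def2-SVP in the gas phase that comes to -48.2 kcal/mol. The blind forecast of -38.0 kcal/mol for the reaction energy in electronic energy between the minima at the two ends of the path at ωB97M-V/def2-TZVP//B3LYP-D3(BJ)/def2-SVP in the gas phase came out 10.2 kcal/mol too high.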